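Step to keep straight: `C[C:11]1=[CH:8][CH2:9][CH2:13][CH:4]=[C:12]1C=O.[CH:10]#[CH:3]>>C[c:11]1[cH:8][cH:9][cH:13][cH:4][c:12]1C=O.[CH2:10]=[CH2:3]`. In the six-membered ring a methyl group sits on C11 and an aldehyde group on C12, and these two ring carbons are bonded to each other. The reacting ring carbons are C9 and C13, neighbours in the ring, with H9 on C9 and H13 on C13. Neither substituent stands on them: C8 lies between C9 and C11, and C4 lies between C13 and C12, each drawn with a double bond to the substituted carbon beside it. The other molecule has no substituents at all, just two carbons joined by a triple bond. Partner A is `C[C:11]1=[CH:8][CH2:9][CH2:13][CH:4]=[C:12]1C=O`, which bears H9, H13, C4, C8, C9, C11, C12 and C13, and partner B is `[CH:10]#[CH:3]`, which bears C3 and C10. The step drawn here, read from left to right, is a transfer of two hydrogens from a cyclohexadiene to an alkyne, drawn as one step.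

Bookkeeping from the drawing: H9-C10 and H13-C3 form, H9-C9 and C13-H13 break. C10 and C3 receive one hydrogen each, C10-C3 is drawn double in the product, and the ring is drawn as a benzene ring carrying the same methyl and aldehyde groups.

Open questions: do the two hydrogens travel in a single stage, or is there an intermediate on the way? How stretched are the four bonds at the saddle point? Which partner gives up electrons, and what does bending each one cost?

The two bonds to be broken begin with an H9-C9 distance of 1.10 Å at the reactant end of the path and a C13-H13 distance of 1.11 Å. The saddle point shows lengths of 1.53 Å for H9-C10 and 1.50 Å for H13-C3 and 1.24 Å for H9-C9 and 1.27 Å for C13-H13 at the transition state. How far has each bond come? By bond order is meant the Wiberg bond order in the IAO basis, by charge the IAO charge, at B3LYP-D3(BJ)/def2-SVP. For the incoming hydrogens on partner B, the bond order of H9-C10 at the transition state, 0.29, and that of H13-C3, 0.33, are about the same, and H13-C3 and H9-C10 are about equally far along at the transition state. For the bonds on partner A, the bond order of H9-C9 at the transition state, 0.63, and that of C13-H13, 0.59, are about the same, and at the transition state, C13-H13 and H9-C9 are about equally far along. Along the path H13-C3 and H9-C10 change together, and along the path C13-H13 and H9-C9 change together. The path has a single stage. The four forming and breaking bonds have made 34% of their change in bond order on average at the transition state, and this is an early transition state.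

On the electron question, partner A has given up 0.09 e of charge at the transition state, and partner B has taken up 0.09 e of charge at the transition state.

Now the height of the climb. Here the level is ωB97M-V/def2-TZVP//B3LYP-D3(BJ)/def2-SVP in the gas phase, energies are told in free energy (low modes after Grimme, 1 atm) and a barrier is measured from the complex of the two partners, save where something else is named. For this step the calculation gives a barrier that comes to 34.8 kcal/mol in free energy (low modes after Grimme, 1 atm) above the complex of the two partners at ωB97M-V/def2-TZVP//B3LYP-D3(BJ)/def2-SVP in the gas phase.

What does it take to bend each partner into shape, and what does their contact pay back? The 25.1 kcal/mol of electronic energy to distort partner A, the 13.3 kcal/mol of electronic energy to distort partner B and the electronic interaction energy of -14.1 kcal/mol between them add up to the barrier of 24.3 kcal/mol in electronic energy above the separated molecules at B3LYP-D3(BJ)/def2-SVP in the gas phase.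

Where does the step end? It finishes with a -49.1 kcal/mol reaction energy in free energy (low modes after Grimme, 1 atm) between the minima at the two ends of the path at ωB97M-V/def2-TZVP//B3LYP-D3(BJ)/def2-SVP in the gas phase.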